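Let us put the step on the board: `[cH:2]1[n:3]c2ccsc2c(n1CC(=O)C[C@H]1NCCC[C@@H]1O)=O.[CH3:1][Br:8]>>C(C(Cn1c(=O)c2c(ccs2)[n+:3]([CH3:1])[cH:2]1)=O)[C@H]1NCCC[C@@H]1O.[Br-:8]`. We begin with what is drawn. On the left, N3 is a ring nitrogen with two ring neighbours: C2, which carries a hydrogen, and a carbon shared with the thiophene ring. C2 is bonded to the second ring nitrogen as well, and that nitrogen carries the side chain with its ketone and its piperidine ring. C1 carries three hydrogens and Br8. On the right, N3 bears C1 and a formal positive charge, and bromide stands alone with a negative charge. The bond N3-C1 forms and the bond C1-Br8 breaks.

The change drawn is a halide displacement at carbon by a pyridine-type ring nitrogen.

How high is the barrier of this step? And when we say "the barrier", which kind of energy do we mean, and where does the count begin? We need a convention on the board before any number. For what comes next, the zero is the separate molecules, in gas-phase electronic energy, if nothing else is said. The source of energies and coordinates is OrbMol v2, which is a neural network potential.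

Bare electronic energy comes first, and there this step carries a 29.9 kcal/mol barrier in electronic energy above the separate molecules. The path was followed from a single starting conformer.

Next on the board is free energy. Treating low modes after Grimme means that each vibration's entropy lies between that of a harmonic oscillator and that of a free rotor, the softer the vibration the closer to the rotor, while zero-point energy and enthalpy stay harmonic. Free energy (298 K, 1 atm, low modes after Grimme) instead of electronic energy lifts the barrier from the isolated molecules by 12.3 kcal/mol. In free energy, this step carries a 42.2 kcal/mol barrier in free energy above the isolated molecules.

Now the second question. We have two partners on the left of the board, the substrate and the bromomethane, so where do we put the zero: with the two apart, or with the two held in contact? From the partners' complex the electronic barrier is 2.5 kcal/mol higher than from the isolated molecules. Written with that second zero, this step carries a 32.4 kcal/mol barrier in electronic energy above the partners' complex. For the same saddle point, the free-energy entry on the board is a 34.9 kcal/mol barrier in free energy above the partners' complex. The potential was built to copy ωB97M-V/def2-TZVPD.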